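`COC(OC)[C@@H:9]([C:6]#[CH:4])[O:2][CH:3]=[CH2:8]`

The carbon C9 carries four different groups: a hydrogen, the ethynyl group through C6, the ether oxygen O2 and the acetal carbon with its two methoxy groups. O2 in turn bears the vinyl group, whose inner carbon is C3 and whose methylene end is C8, and C4 is the terminal alkyne carbon with its one hydrogen. The reaction as drawn is `COC(OC)[C@@H:9]([C:6]#[CH:4])[O:2][CH:3]=[CH2:8]>>COC(OC)[CH:9]=[C:6]=[CH:4][CH2:8][CH:3]=[O:2]`. Six atoms lie in one unbranched chain, C4, C6, C9, O2, C3, C8, and its two ends, C4 and C8, are both unsaturated carbons. Comparing the two sides, every labelled carbon keeps its hydrogens, so the change lies in the heavy-atom skeleton alone. C8-C4 forms, which joins the ends of the chain, and O2-C9 breaks, which cuts the chain at its middle. The new skeleton runs C9, C6, C4, C8, C3, O2. The remaining changes redistribute multiple bonds along this skeleton: the ether oxygen ends as the carbonyl oxygen of an aldehyde at C3, and the alkyne with C9 ends as an allene, with C6 as its middle carbon. The acetal carbon stays bonded to C9 and its two methoxy groups stay as drawn, so the product carries the acetal on one end of the allene, with the methylene group C8 between the other end and the aldehyde carbon. C9, drawn as a stereocentre in the reactant, carries no such mark in the product, where it is an allene end with one hydrogen. At the transition state the reacting atoms form a ring of six atoms, C4, C6, C9, O2, C3 and C8.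

Each number in a solvent rests on single points at the gas-phase geometries, in electronic energy at B3LYP-D3(BJ)/def2-SVP, and is set against the gas phase; the barrier is counted from the minimum at the reactant end of the path; up to 0.5 kcal/mol counts as about the same. The calculation gives a barrier of 23.2 kcal/mol in the gas phase. In acetonitrile the conductor-like model raises the barrier by 0.3 kcal/mol and SMD lowers it by 0.2 kcal/mol: both count as about the same as in the gas phase. In toluene the conductor-like model raises the barrier by 0.2 kcal/mol and SMD lowers it by 0.7 kcal/mol: the first counts as about the same as in the gas phase. Between the two solvents in the conductor-like model the barrier differs by 0.1 kcal/mol, which counts as about the same. The charges are IAO charges. The labelled atoms are, as drawn, the vinyl carbons C3 and C8, the ether oxygen O2, the propargylic carbon C9 and the alkyne carbons C6 and C4: at them C8-C4 forms, O2-C9 breaks, C3-O2 rises to a double bond, C9-C6 rises to a double bond, C8-C3 drops to a single bond and C6-C4 drops to a double bond. At the transition state the labelled atoms bear about as much charge, signs aside, as at the reactant end of the path. In every 100 steps computed alike whose labelled atoms bear about as much charge, signs aside, at the transition state, acetonitrile in the conductor-like model lowers the barrier in 51, raises it in 16 and leaves it about the same in 33: this step belongs to the 33 with about the same barrier; in SMD acetonitrile leaves this step's barrier about the same.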